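`C[C:3](=[O:8])[C@@H:5](c1ccncc1)[SiH3:7]>>C/[C:3]([O:8][SiH3:7])=[CH:5]\c1ccncc1`

`C[C:3](=[O:8])[C@@H:5](C(F)(F)F)[SiH3:7]>>C/[C:3]([O:8][SiH3:7])=[CH:5]\C(F)(F)F`

As drawn, from left to right, either reaction is a 1,3-shift of a silyl group from carbon to oxygen.

Same in both: the frame around the reacting atoms. Each reactant is a methyl ketone, with C3 carrying a methyl group, double-bonded to O8 and joined to C5. C5 carries one hydrogen, the silyl group through Si7, and one further group, and as drawn it is a stereocentre. The bond changes are shared too. Si7-O8 forms and Si7-C5 breaks, which moves the silyl group from carbon to oxygen. C5-C3 rises to a double bond and C3-O8 drops to a single bond.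

One group separates the two reactions: the further group on C5. It sits directly on that reacting atom, with C3 and Si7 as its neighbours one bond away from C5. In the 4-pyridyl member this group is a pyridine ring of six atoms, one of them nitrogen, attached through the ring carbon opposite that nitrogen. In the trifluoromethyl member it is a single carbon bearing three fluorine atoms.

Each product is a silyl enol ether. C3 holds the methyl group and the silylated oxygen, and C5 holds its hydrogen and the varied group.

Which barrier is the lower is said only for gaps over 1.0 kcal/mol; for either member a barrier is the height above the reactant at its lowest located minimum; the numbers compared are electronic energies in the gas phase; both levels use one set of geometries, optimised at B3LYP-D3(BJ)/def2-SVP.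

The barriers at M06-2X/def2-TZVP are 23.9 kcal/mol for the 4-pyridyl member and 26.5 kcal/mol for the trifluoromethyl member; between the two lies a gap of 2.6 kcal/mol, the 4-pyridyl member being the lower.

At ωB97M-V/def2-TZVP the barrier is 23.7 kcal/mol for the 4-pyridyl member and 25.1 kcal/mol for the trifluoromethyl member: the 4-pyridyl member has the lower barrier, by 1.4 kcal/mol.

Going from M06-2X/def2-TZVP to ωB97M-V/def2-TZVP, the barrier of the 4-pyridyl member moves by -0.2 kcal/mol, that of the trifluoromethyl member by -1.4 kcal/mol; taken as the trifluoromethyl member's barrier less the 4-pyridyl member's, the gap is +2.6 kcal/mol at M06-2X/def2-TZVP and +1.4 kcal/mol at ωB97M-V/def2-TZVP, a move of 1.2 kcal/mol.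

Across 196 counted pairs of 185 reactions in this class, the same change of level moves a barrier by 0.6 kcal/mol in the median and a pair's gap by 0.2 kcal/mol, sizes without sign; eight of ten gaps move by 0.5 kcal/mol or less; among the 126 pairs with a called gap at M06-2X/def2-TZVP the order is the same at ωB97M-V/def2-TZVP for 118, the other way round for none and too close to call for 8; this pair is among those counted.

Turning to a further pair of the class, the gap at M06-2X/def2-TZVP stands for the gap at ωB97M-V/def2-TZVP, give or take 0.5 kcal/mol in eight cases of ten; a single barrier is another matter: its median move, 0.6 kcal/mol, is at least twice the gap's, 0.2 kcal/mol; these numbers are on the change of level alone, not on how true either level is.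

For this pair the gap's move is 1.2 kcal/mol: beyond the 0.5 kcal/mol that covers eight cases of ten; the 4-pyridyl member has the lower barrier at M06-2X/def2-TZVP and at ωB97M-V/def2-TZVP alike: the order holds.

How often such an estimate holds was counted on some computed cases of the class; for further cases it may hold less often.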